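`C[C:1](C)=[C:8]=O.CC(C)[CH:2]=[C:6]=O`

Which bonds have to be made and broken when C1 and C8 of one ketene join C2 and C6 of another?

The bonds in question run between those four labelled carbons, in the step as drawn: `C[C:1](C)=[C:8]=O.CC(C)[CH:2]=[C:6]=O>>CC(C)[C@@H:2]1[C:8](=O)[C:1](C)(C)[C:6]1=O`.

The step drawn here, read from left to right, is a [2+2] cycloaddition of two ketenes to a cyclobutane-1,3-dione.

On the left stands `C[C:1](C)=[C:8]=O`, dimethylketene: C1 carries two methyl groups and a double bond to C8, and C8 carries a double bond to its oxygen. Beside it stands `CC(C)[CH:2]=[C:6]=O`, isopropylketene: C2 carries one hydrogen, one isopropyl group and a double bond to C6, and C6 carries a double bond to its oxygen. On the right stands `CC(C)[C@@H:2]1[C:8](=O)[C:1](C)(C)[C:6]1=O`, a single molecule with a four-membered ring of carbons. Two bonds are new in it: C1-C6 and C8-C2. No bond breaks; C1-C8 drops to a single bond, and C2-C6 drops to a single bond. C6 and C8 are the two carbonyl carbons of the ring, each standing between C1 and C2. The ring atom C2 is drawn with a stereo mark, but only the labels tell its two ring branches apart, and the product has no stereocentre.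

By reaction energy is meant the difference between the separate, relaxed molecules of the two sides; one set of geometries, optimised at B3LYP-D3(BJ)/def2-SVP, serves both levels; all energies are electronic energies in the gas phase.

The reaction energy of this step is -33.0 kcal/mol at B3LYP-D3(BJ)/def2-SVP, -25.3 kcal/mol at B3LYP-D3(BJ)/def2-TZVP: a shift of +7.7 kcal/mol.

Within the class, over 52 counted steps, the shift has a median of +6.9 kcal/mol, eight of ten from +6.0 kcal/mol to +8.0 kcal/mol; this step, one of those counted, lies inside that span.

For a further step of this class, add 6.9 kcal/mol to the value at B3LYP-D3(BJ)/def2-SVP, and the result estimates that step's reaction energy at B3LYP-D3(BJ)/def2-TZVP, usually to within 1.1 kcal/mol, that span's farthest reach from its median; the margin is on the shift between the two levels alone, not on how accurate either level is.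

On this step: -33.0 kcal/mol plus 6.9 kcal/mol gives -26.1 kcal/mol; the calculation at B3LYP-D3(BJ)/def2-TZVP has -25.3 kcal/mol, 0.8 kcal/mol away, inside the margin.

How often such an estimate holds was counted on some computed cases of the class; for further cases it may hold less often.

With the geometries unchanged, a better level, ωB97M-V/def2-TZVP, gives this step a reaction energy of -32.5 kcal/mol.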